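Before any number, what does the drawing itself settle? The step as drawn is `O=[S@@:1](c1ccccc1Cl)[O:6][CH2:4][CH:5]=[CH2:8]>>O=[S@:1](c1ccccc1Cl)([CH2:8][CH:5]=[CH2:4])=[O:6]`. On the left, S1 carries three groups: a doubly bonded unlabelled oxygen, a benzene ring with a chlorine on the carbon next to the one bonded to sulfur, and the single-bonded oxygen O6, which carries the allyl chain. That chain runs from O6 to the methylene carbon C4, then to C5 with its one hydrogen, and ends in the methylene carbon C8, doubly bonded to C5. On the right, S1 keeps the benzene ring and the unlabelled oxygen, and the chain hangs from S1 through C8.

What has to change? C8-S1 forms and C4-O6 breaks. C5-C4 rises to a double bond, C8-C5 drops to a single bond, and O6-S1 rises to a double bond. The step drawn here, read from left to right, is a [2,3] rearrangement of an allyl sulfinate to an allyl sulfone. At the saddle point the reacting atoms S1, O6, C4, C5 and C8 form a ring of five atoms.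

That saddle point and the minima on both sides were optimised at B3LYP-D3(BJ)/def2-SVP in the gas phase, and every other level here is a single point on those geometries. So what has to be known? How high is the barrier at the geometry's own level, what separates the two ends of the step, and how far does each number differ at the other levels?

The setting, unless another is named: electronic energy, B3LYP-D3(BJ)/def2-SVP, the gas phase; a barrier is measured from the reactant at its lowest located minimum. The calculation gives a 34.4 kcal/mol barrier at B3LYP-D3(BJ)/def2-SVP in the gas phase, in electronic energy, above the reactant at its lowest located minimum. For the two ends of the step, the optimised structures yield a reaction energy of 2.7 kcal/mol at B3LYP-D3(BJ)/def2-SVP in the gas phase, in electronic energy, between the reactant and the product, each at its lowest located minimum.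

Next comes a change of basis set, to B3LYP-D3(BJ)/6-31G(d). Single points on the same geometries yield a 32.5 kcal/mol barrier at B3LYP-D3(BJ)/6-31G(d)//B3LYP-D3(BJ)/def2-SVP in the gas phase, in electronic energy, above the reactant at its lowest located minimum. From B3LYP-D3(BJ)/def2-SVP to B3LYP-D3(BJ)/6-31G(d)//B3LYP-D3(BJ)/def2-SVP the barrier, counted from the reactant at its lowest located minimum, falls by 1.9 kcal/mol; both barriers are in electronic energy in the gas phase. Its counterpart for the two ends of the step is a reaction energy of -0.7 kcal/mol at B3LYP-D3(BJ)/6-31G(d)//B3LYP-D3(BJ)/def2-SVP in the gas phase, in electronic energy, between the reactant and the product, each at its lowest located minimum.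

What remains is M06-2X/def2-TZVP, which differs in both functional and basis set. Its single points come to a 36.2 kcal/mol barrier at M06-2X/def2-TZVP//B3LYP-D3(BJ)/def2-SVP in the gas phase, in electronic energy, above the reactant at its lowest located minimum. From B3LYP-D3(BJ)/def2-SVP to M06-2X/def2-TZVP//B3LYP-D3(BJ)/def2-SVP the barrier, counted from the reactant at its lowest located minimum, rises by 1.8 kcal/mol; both barriers are in electronic energy in the gas phase. For the two ends of the step, the same single points give a reaction energy of -8.7 kcal/mol at M06-2X/def2-TZVP//B3LYP-D3(BJ)/def2-SVP in the gas phase, in electronic energy, between the reactant and the product, each at its lowest located minimum.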